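`BrC=[C:7]=[O:4].CC(C)[C:3](C)=[C:5]=O`

Bonds to deal with: C3-C7 forms, C5-O4 forms, C3-C5 drops to a single bond, and C7-O4 drops to a single bond. With labels on the reacting atoms, the whole reaction reads `BrC=[C:7]=[O:4].CC(C)[C:3](C)=[C:5]=O>>CC(C)[C@@:3]1(C)/[C:7](=C/Br)[O:4][C:5]1=O`. Nothing leaves: every atom of the two reactants ends up in the one product.

The first reactant is bromoketene, `O=C=CBr`, labelled `BrC=[C:7]=[O:4]`. Its carbon with the bromine also carries one hydrogen and is double-bonded to C7. C7 has two neighbours, that carbon and O4, and carries no substituent of its own.

The second reactant is isopropyl methyl ketene, `CC(=C=O)C(C)C`, labelled `CC(C)[C:3](C)=[C:5]=O`. C3 carries the methyl group and the isopropyl group, and its third neighbour is C5. C5 has C3 and an unlabelled oxygen as its two neighbours. Note to self: keep the two oxygens apart. O4 comes from bromoketene, and the unlabelled one comes from the other ketene.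

The product is `CC(C)[C@]1(C)C(=O)O/C1=C\Br`, labelled `CC(C)[C@@:3]1(C)/[C:7](=C/Br)[O:4][C:5]1=O`. It contains a four-membered ring of three carbons and one oxygen. Walking round that ring: C3, C7, O4, C5, back to C3. C3 keeps its methyl and isopropyl groups, and with C5 and C7 as its other neighbours it now holds four different substituents. C7 sits in the ring beside O4, and outside the ring it stays double-bonded to the carbon with the bromine, so the bromine and its hydrogen end up on an exocyclic carbon. C5 sits in the ring between O4 and C3 and keeps the unlabelled oxygen as an exocyclic carbonyl oxygen.

A card of this reaction's class is counted over 30 reactions that we have computed ourselves, each with a path that joins its two ends; each is, as drawn, a [2+2] cycloaddition of two ketenes to a 4-alkylidene beta-lactone (the diketene type); all of them pair ketene or a monosubstituted ketene with a disubstituted ketene, and have 11 to 14 non-hydrogen atoms in all. The level is ωB97M-V/def2-TZVP//B3LYP-D3(BJ)/def2-SVP in the gas phase, the energies are electronic, and a barrier counts from the separated molecules. The card's median barrier is 16.6 kcal/mol, and eight of ten of its barriers lie between 10.9 kcal/mol and 21.1 kcal/mol. As an estimate for a member left out, the median of the others has a mean absolute error of 3.7 kcal/mol; for 33% of the members it lies within two kcal/mol. Left out in its turn, this reaction is given 16.7 kcal/mol. The barrier from the calculation itself is 11.0 kcal/mol. That lies at the lower edge of the span of the card's middle eight tenths. The estimate missed by 5.7 kcal/mol, too high; that is larger than the card's mean error of 3.7 kcal/mol. At the saddle point, for C3-C7 eight of ten of the card's reactions have 1.65 Å to 2.11 Å, the card estimates 1.91 Å, and the calculation gives 1.66 Å; for C5-O4 eight of ten of the card's reactions have 2.09 Å to 2.48 Å, the card estimates 2.35 Å, and the calculation gives 2.42 Å. As judged by how far its bonds have changed, the saddle point is central.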